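`C[C:9]([CH3:4])=[CH:2][CH-:7][N+:6]#[C:1]CC#N>>C[C:9](=[CH2:4])/[CH:2]=[CH:7]\[N:6]=[CH:1]\CC#N`

`C[C:9]([CH3:4])=[CH:2][CH-:7][N+:6]#[C:1]C#N>>C[C:9](=[CH2:4])/[CH:2]=[CH:7]\[N:6]=[CH:1]\C#N`

One class holds both reactions shown: taken from left to right as drawn, either one is a [1,6] shift of hydrogen from a methyl group, cis to the dipole on the far carbon of the vinyl group, to the nitrile carbon of a C-vinyl nitrile ylide, giving a 2-azatriene.

The single change between the two reactions is the group on C1: a cyanomethyl group in the cyanomethyl member, a cyano group in the cyano member. The left-hand side of each reaction is a nitrile ylide. There C1 carries a triple bond to N6, N6 bears the positive formal charge, and C7, bonded to N6, bears the negative formal charge. C7 is joined to C2, and C2 is double-bonded to C9. C9 carries two methyl groups, and one of these is C4, which holds H4. The right-hand side of each reaction is an open-chain azatriene without formal charges. For both members the description of the bonds is the same. H4-C1 forms and H4-C4 breaks. C4-C9 rises to a double bond, C2-C7 rises to a double bond, and C9-C2 drops to a single bond. The bond from C1 to nitrogen is triple on the left-hand side and double on the right-hand side. The changed group stands directly on C1, on both sides, and on the right-hand side it shares that atom with H4. In the cyano member the cyano carbon is itself bonded to C1; in the cyanomethyl member a methylene carbon joins C1 to the cyano group.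

What is compared throughout is the electronic reaction energy in the gas phase; reaction energies are ranked with their signs, the more negative being the lower, and not ranked at 1.0 kcal/mol or less apart; right-hand side less left-hand side, taken between the reactant and the product, each at its lowest located minimum: that is either member's reaction energy; reactants and products keep the structures optimised at B3LYP-D3(BJ)/def2-SVP, at whichever level their energy is computed.

At B3LYP-D3(BJ)/def2-SVP the reaction energy of the cyanomethyl member is -21.4 kcal/mol and that of the cyano member -21.4 kcal/mol: to the tenth the two values agree, too close to call.

For the reaction energy at B3LYP-D3(BJ)/def2-TZVP the calculation returns -21.0 kcal/mol for the cyanomethyl member and -22.2 kcal/mol for the cyano member: a difference of 1.2 kcal/mol, and the cyano member lies lower.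

Subtracting the cyanomethyl member's reaction energy from the cyano member's gives the energy of a formal exchange: the cyano member's reaction forwards, the cyanomethyl member's backwards.

The cyanomethyl member's reaction energy shifts by +0.4 kcal/mol between B3LYP-D3(BJ)/def2-SVP and B3LYP-D3(BJ)/def2-TZVP; the cyano member's shifts by -0.8 kcal/mol; the difference between the two changes by 1.2 kcal/mol, from 0.0 kcal/mol to -1.2 kcal/mol.

From 113 reactions of this class 123 pairs were formed and counted: 0.4 kcal/mol is the median size of a difference's change, 0.7 kcal/mol that of a reaction energy's shift; in eight pairs out of ten the change is 0.7 kcal/mol or less; a lower member is named at B3LYP-D3(BJ)/def2-SVP in 88 pairs; at B3LYP-D3(BJ)/def2-TZVP that member stays lower in 77, gives way in none, and the call is too close in 11; this pair was itself counted for the class.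

Looking ahead to the next pair of this class, the difference at B3LYP-D3(BJ)/def2-SVP serves as the estimate at B3LYP-D3(BJ)/def2-TZVP, to within 0.7 kcal/mol eight times out of ten; the lower member stays the lower in 77 of 88 pairs that can be ranked; for a single reaction energy the median shift is 0.7 kcal/mol: above a difference's 0.4 kcal/mol, yet under twice that; the counts compare one setting with the other and give no verdict on either level.

This pair: a change of 1.2 kcal/mol in the difference, outside the 0.7 kcal/mol that covers eight pairs in ten; and a ranking is possible at B3LYP-D3(BJ)/def2-TZVP (the cyano member lower) but not at B3LYP-D3(BJ)/def2-SVP.

How often such an estimate holds was counted on some computed cases of the class; for further cases it may hold less often.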